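Student: Here is `CCO[c:7]1nc[cH:3][n:1][n:5]1.CC(C)(F)[C:9]#[CH:2]>>CCO[c:7]1nc[cH:3][cH:2][c:9]1C(C)(C)F.[N:1]#[N:5]`; which bonds change in it, and how high is the barrier of this step?

Tutor: C7-C9 and C3-C2 have to be made, and C7-N5 and N1-C3 have to be broken. The step drawn here, read from left to right, is a Diels-Alder reaction of a triazine or pyridazine with an alkyne in which dinitrogen leaves in the same kinetic step. From the saddle point the path followed at this level leads down to the aromatic ring and dinitrogen and passes the bicyclic adduct's geometry without stopping at a minimum. Let us take the two molecules in turn. The triazine, `CCO[c:7]1nc[cH:3][n:1][n:5]1`, is a six-membered ring of three carbons and three nitrogens. Walking round it from C7, you meet N5, N1, C3, an unlabelled carbon bearing hydrogen, and an unlabelled nitrogen that closes the ring back onto C7. C7 and C3 are three bonds apart by either way round the ring, and the neighbouring pair N5 and N1 stands on one of those two ways. C7 bears an ethoxy group, attached through its oxygen, and no hydrogen. C3 bears one hydrogen. The alkyne, `[CH:2]#[C:9]C(C)(C)F`, has its triple bond between C9 and C2. C2 is the terminal carbon and bears one hydrogen. C9 bears a tertiary carbon that carries one fluorine and two methyl groups. What is new in `CCO[c:7]1nc[cH:3][cH:2][c:9]1C(C)(C)F` is a six-membered ring with one nitrogen, in which C9 and C2 link C7 to C3. In that ring C7 bears the ethoxy group, C9 bears the tertiary carbon with its fluorine, and C2 and C3 bear one hydrogen each. N1 and N5 end up in `N#N`, joined by a triple bond.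

One level throughout, B3LYP-D3(BJ)/def2-SVP, geometries and harmonic frequencies included; 298.15 K, ideal gases at 1 atm each; in this class two molecules meet at the saddle point; each barrier is taken from the separated molecules. Zero-point energy, thermal enthalpy and entropy all change on the way up; the first two changes, and minus the temperature times the third, make the electronic barrier a free energy of activation. This step's barrier: 19.6 kcal/mol in electronic energy, 34.2 kcal/mol in free energy; the correction is +14.6 kcal/mol. The entropy term alone comes to +14.4 kcal/mol: at the saddle point two molecules move as one unit, and free motion has turned into vibration. In the 296 steps counted for this class the median correction is +14.1 kcal/mol, four in five from +12.9 kcal/mol to +15.4 kcal/mol; this step's correction lies inside that range. A margin of 1.3 kcal/mol around the electronic barrier plus 14.1 kcal/mol took in at least four in five of these steps: keep it for a further step. Tried on this step: 19.6 kcal/mol and 14.1 kcal/mol add up to 33.7 kcal/mol; the calculation gives 34.2 kcal/mol: 0.5 kcal/mol off, inside the margin.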